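Notes for later, on one step. Start at the reactant end of the path, where every bond is still as drawn and the two molecules are separate: `C[C:3]#[N+:5][S-:8].C1C[C:4](=[O:1])C1>>C[C:3]1=[N:5][S:8][C:4]2(CCC2)[O:1]1`. As drawn, from left to right, this step is a 1,3-dipolar cycloaddition of a nitrile sulfide to a carbonyl group.

Left-hand molecule, `C[C:3]#[N+:5][S-:8]`: a short chain running from the methyl carbon through C3 and N5 to S8. C3 carries the methyl group, the one substituent on this molecule, and has a triple link to N5. N5 holds the formal plus charge. S8 stands at the end of the chain, bonded to N5 alone, and holds the formal minus charge.

Right-hand molecule, `[O:1]=[C:4]1CCC1`: this is cyclobutanone. Its ring has four carbons, and one of them is the carbonyl carbon. That carbon is C4, double-bonded to O1, with two ring methylene groups as its neighbours. O1 has no other neighbour.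

Now the product, `C[C:3]1=[N:5][S:8][C:4]2(CCC2)[O:1]1`. It carries no formal charges, and it has a new five-membered ring. Going round that ring: O1, C3, N5, S8, C4, and back to O1. The four-membered ring is still there. C3 keeps its methyl group. C4 keeps its two methylene neighbours and gains S8, so it belongs to both rings as a spiro centre.

Bookkeeping on the bonds. Two bonds form, and none breaks as drawn. C3-O1 is a new bond, joining the carbon end of the dipole to the carbonyl oxygen. S8-C4 is the other new bond, joining the sulfur end of the dipole to the carbonyl carbon. Both form in the same step. O1-C4 drops to a single bond. C3-N5 is triple on the left and double on the right. The nitrogen-sulfur link is drawn single on both sides, and the two formal charges are gone from the product.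

Atom by atom at the product end: O1 has two neighbours, C3 and C4; S8 has two, N5 and C4; C3 has three, the methyl carbon, N5 and O1.

At the saddle point of this path, how far have C3-O1 and S8-C4 come?

How far a bond has come means the share that it has made of its change in Wiberg bond order between the path's two ends; energies are electronic, at B3LYP-D3(BJ)/def2-SVP, in the gas phase, counted from the complex of the two partners. 15.5 kcal/mol is the barrier, -19.8 kcal/mol the reaction energy. The saddle point in numbers: C3-O1 1.93 Å (bond order 0.32) and S8-C4 2.55 Å (bond order 0.37). 35%: so far, on the mean, the two forming bonds have come at the saddle point; over 56 steps of the class, computed alike, the median is 32%, and the middle eight tenths run from 29% to 34%: this step lies at the upper edge of that span, within a point of its end. These steps split at their median reaction energy, -23.5 kcal/mol: the more downhill half has its saddle points at a median of 31%, the other half at 32%: within a point of each other: in this class the two halves do not part; this step is of the less downhill half. Three classes, computed alike and ordered by their median reaction energies, each with that median and, behind it, the median of how far the bonds have come at its saddle points: a retro-Diels-Alder loss of dinitrogen from the bicyclic adduct of an azine and an alkene, 214 steps: -35.3 kcal/mol, 39%; this step's class, 56 steps: -23.5 kcal/mol, 32%; a loss of carbon dioxide from a 1,3,4-oxadiazol-2(3H)-one to a nitrile imine, 89 steps: +38.3 kcal/mol, 70%. Within 3 points of the median of this step's class: there lie eight of ten or more of its steps, and so much a next step of the class has to allow for. This step's reaction energy is better taken from ωB97M-V/def2-TZVP, which on the same geometries gives -28.5 kcal/mol. At ωB97M-V/def2-TZVP the median reaction energy for this step's class would be about -36 kcal/mol in place of -23.5 kcal/mol.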